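The reaction as drawn, `O=[C:5]1[CH2:7][CH2:2][O:3]1>>O=[C:5]=[O:3].[CH2:7]=[CH2:2]`, has a carbonyl group at C5 and a methylene group at each of C7 and C2. The step drawn here, read from left to right, is a loss of carbon dioxide from a beta-lactone ([2+2] cycloreversion to an alkene). The reactant, `O=[C:5]1[CH2:7][CH2:2][O:3]1`, is a four-membered ring with the atom sequence C5, C7, C2, O3, closed by the bond from O3 to C5. The carbonyl oxygen stands outside the ring, on C5. Neither C7 nor C2 bears a substituent beyond its two hydrogens. C7-C5 breaks and C2-O3 breaks. C7-C2 rises to a double bond, and O3-C5 rises to a double bond. One product is carbon dioxide, `O=[C:5]=[O:3]`, with C5 double-bonded to O3 and to the carbonyl oxygen. The other is ethene, `[CH2:7]=[CH2:2]`, made up of C7 and C2. Every structure stays as optimised in the gas phase; a solvent model changes the energy alone; every barrier is taken from the reactant at its lowest located minimum; all barriers rest on electronic energies from B3LYP-D3(BJ)/def2-SVP. The barrier of this step is 41.0 kcal/mol in the gas phase, 40.5 kcal/mol in a conductor-like polarizable continuum model of toluene; the shift with the change of medium is -0.5 kcal/mol. Taking the 172 counted steps of the class together, the median of the shifts is -2.1 kcal/mol, and -3.5 kcal/mol to -0.3 kcal/mol is the span of eight in ten; this step is one of the counted; it lies within that span. Where a further step of this class comes in, the estimate of the barrier in the conductor-like model of toluene is the value in the gas phase less 2.1 kcal/mol; the margin on that is 1.8 kcal/mol, the span's greatest distance from the median; that margin is on the change of medium alone; with 1.8 kcal/mol of margin on 2.1 kcal/mol, eight cases of ten share the sign of the shift, while its size runs from -3.5 kcal/mol to -0.3 kcal/mol. With this step's own numbers the rule reads 41.0 kcal/mol less 2.1 kcal/mol, or 38.9 kcal/mol, while the conductor-like model of toluene gives 40.5 kcal/mol, a distance of 1.6 kcal/mol, inside the margin; with nothing taken off the gap would be 0.5 kcal/mol: on this step the rule does worse than leaving the barrier as it is.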